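`C/[N:3]=[N+:6](\C)[N-:7]c1ccccc1.Cl[C:1]#[CH:9]>>C[N:3]1[N:6](C)[N:7](c2ccccc2)[CH:9]=[C:1]1Cl`

`C/[N:3]=[N+:6](\C)[N-:7]C1CCC1.Cl[C:1]#[CH:9]>>C[N:3]1[N:6](C)[N:7](C2CCC2)[CH:9]=[C:1]1Cl`

The two reactions shown share their class: either one, taken from left to right as drawn, is a 1,3-dipolar cycloaddition of an azimine to an alkyne.

One group separates the two reactions: the phenyl member has a phenyl ring on N7, the cyclobutyl member a cyclobutyl ring, bound through one of its four carbons. On the left-hand side of each reaction stand two molecules. One is an open chain of three nitrogens, N3, N6 and N7, with a methyl group on N3 and another on N6, a formal positive charge on N6 and a formal negative charge on N7. The other is the alkyne, with chlorine on C1 and hydrogen on C9. On the right-hand side of each stands one uncharged molecule, a five-membered ring of N3, N6, N7, C9 and C1. The right-hand side has two bonds that the left-hand side has not: N3-C1 and N7-C9. Of the multiple bonds on the left, N3-N6 drops to a single bond and C1-C9 drops to a double bond. The changed group sits directly on N7 on both sides, on one of the atoms whose bonds change. On the right-hand side it stands next to the ring atom N7's new partner, C9, at one atom's remove.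

A reaction energy is, for both members, the difference between the separate, relaxed molecules of the two sides, left-hand side subtracted from right-hand side; at neither level is a structure relaxed again: reactants and products stand as optimised at B3LYP-D3(BJ)/def2-SVP; which member has the lower, that is the more negative, reaction energy is said only for differences above 1.0 kcal/mol; what is compared throughout is the electronic reaction energy in the gas phase.

The reaction energies at B3LYP-D3(BJ)/def2-SVP are -61.5 kcal/mol (the phenyl member) and -60.1 kcal/mol (the cyclobutyl member); the difference comes to 1.4 kcal/mol, and the lower value belongs to the phenyl member.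

Taken at ωB97M-V/def2-TZVP, the reaction energy is -63.2 kcal/mol in the phenyl member's case and -60.0 kcal/mol in the cyclobutyl member's; the phenyl member's reaction energy is the lower of the two, by 3.2 kcal/mol.

The difference, the cyclobutyl member's reaction energy less the phenyl member's, is what a formal exchange would cost or give: the cyclobutyl member's reaction forwards together with the phenyl member's backwards.

The shifts from B3LYP-D3(BJ)/def2-SVP to ωB97M-V/def2-TZVP are -1.7 kcal/mol (the phenyl member) and +0.1 kcal/mol (the cyclobutyl member); the difference was +1.4 kcal/mol and becomes +3.2 kcal/mol: a change of 1.8 kcal/mol.

In this class, where 570 pairs of 377 reactions are counted, 1.1 kcal/mol is the median size of a difference's change, 1.6 kcal/mol that of a reaction energy's shift; in eight pairs out of ten the change is 2.0 kcal/mol or less; for the 447 pairs that can be ranked at B3LYP-D3(BJ)/def2-SVP, the ranking at ωB97M-V/def2-TZVP is the same in 417, reversed in 1 and too close to call in 29; this pair was itself counted.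

If the pair is a new one of this class, the difference at B3LYP-D3(BJ)/def2-SVP serves as the estimate at ωB97M-V/def2-TZVP, to within 2.0 kcal/mol eight times out of ten; in 417 of the 447 ranked pairs the lower member stays the same; for a single reaction energy the median shift is 1.6 kcal/mol, above the difference's 1.1 kcal/mol yet under two times that; agreement between the two settings is counted; the accuracy of either level is a separate matter.

Held against that rule, this pair's difference changes by 1.8 kcal/mol, within the rule's 2.0 kcal/mol; the phenyl member stays the lower member, at B3LYP-D3(BJ)/def2-SVP and at ωB97M-V/def2-TZVP.

How often such an estimate holds was counted on some computed cases of the class; for further cases it may hold less often.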